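From `C[N:5]1[C:6](=[O:1])[C:7](=[O:2])[CH:4]=[C:8]1c1ccc(-c2ccoc2)cc1>>C/[N:5]=[C:8](\c1ccc(-c2ccoc2)cc1)[CH:4]=[C:7]=[O:2].[C-:6]#[O+:1]`, the bonds that have to break are N5-C6 and C6-C7, and the product side holds no link between atoms that were unconnected in the reactant. The step drawn here, read from left to right, is a loss of carbon monoxide from a pyrrole-2,3-dione to an imidoylketene. The starting material is a five-membered ring of one nitrogen and four carbons. Its nitrogen, N5, carries a methyl group. C6 and C7 are neighbours in the ring and both are carbonyl carbons, C6 bearing O1 and C7 bearing O2. C4 carries one hydrogen and is double-bonded to C8. C8 is bonded to N5 and carries a benzene ring. The ring carbon para to that link bears a furan ring, attached through a furan carbon that has no bond to the furan oxygen. The product side has two molecules. The small one is carbon monoxide, made of C6 and O1 alone, with a formal minus charge on C6 and a formal plus charge on O1. C6-O1 is double in the ring and triple in this molecule. The other product is an open chain that holds all the remaining atoms. In it, N5-C8 rises to a double bond, and N5 has just two partners, C8 and the methyl carbon. C4-C8 drops to a single bond. C7-C4 rises to a double bond, and C7, with double bonds to C4 and O2, forms the ketene end of the chain. The energies are electronic, in the gas phase; the two levels differ in how the energy is computed, not in the structures: the geometries are those of B3LYP-D3(BJ)/def2-SVP; reaction energies are differences between the separate, relaxed molecules of the two sides. For this step the calculation gives a reaction energy of 42.3 kcal/mol at B3LYP-D3(BJ)/def2-SVP and of 31.2 kcal/mol at ωB97M-V/def2-TZVP, a shift of -11.1 kcal/mol. For this class (226 counted steps), the median shift is -10.5 kcal/mol and eight of ten fall between -11.2 kcal/mol and -9.6 kcal/mol; this step is among those counted and lies inside that span. On a further step of the class, the reaction energy at ωB97M-V/def2-TZVP is estimated as the one at B3LYP-D3(BJ)/def2-SVP less 10.5 kcal/mol, allowing 0.9 kcal/mol (how far that span reaches from its median); such a margin covers the move from one level to the other and says nothing of the error left at the second. For this step the rule yields 42.3 kcal/mol less 10.5 kcal/mol, that is 31.8 kcal/mol; at ωB97M-V/def2-TZVP the calculation gives 31.2 kcal/mol, 0.6 kcal/mol away, inside the margin.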